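Which groups sit on the reacting atoms? In `C[S@@+:1]([CH2-:6])[CH2:3][CH2:5]c1ncco1>>C[S:1][CH3:6].c1coc([CH:5]=[CH2:3])n1`, S1 bears a formal positive charge and three carbons: a methyl group, the methylene carbon C6 with a formal negative charge, and the methylene carbon C3. C3 is bonded to C5, and C5 carries H5, a second hydrogen and an oxazole ring.

The step drawn here, read from left to right, is an alpha',beta elimination of a free sulfonium ylide over five centres, the ylide carbon taking the beta hydrogen, giving an alkene and a sulfide.

What stands on each side? On the left stands one molecule, the sulfonium ylide `[CH2-:6][S@+:1](C)[CH2:3][CH2:5]c1ncco1`, neutral overall with its two formal charges. On the right stand two: the sulfide `C[S:1][CH3:6]`, in which S1 is uncharged and carries two methyl groups, and the alkene `C=Cc1ncco1`.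

Which bonds are new, and which are gone? H5 passes from C5 to C6: the H5-C5 bond breaks and the H5-C6 bond forms, which makes C6 a methyl carbon of the sulfide. The C3-S1 bond breaks. C5-C3 rises to a double bond.

What does the ring on C5 look like? The oxazole is a ring of five atoms, one oxygen and one nitrogen among them, and the carbon between those two carries the side chain. In the alkene, C3 is the methylene end.

One set of geometries, optimised at B3LYP-D3(BJ)/def2-SVP, serves both levels; a reaction energy is the difference between the separate, relaxed molecules of the two sides; electronic energies in the gas phase are used throughout.

The reaction energy of this step is -32.2 kcal/mol at B3LYP-D3(BJ)/def2-SVP, -29.1 kcal/mol at ωB97M-V/def2-TZVP: a shift of +3.1 kcal/mol.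

In this class, with 62 steps counted, the shift has a median of +2.9 kcal/mol, eight of ten from +0.6 kcal/mol to +4.4 kcal/mol; among those counted, this step lies inside that span.

For a further step of this class, the reaction energy at ωB97M-V/def2-TZVP is estimated as the one at B3LYP-D3(BJ)/def2-SVP plus 2.9 kcal/mol, with a margin of 2.3 kcal/mol, as far as that span reaches from the median; the margin is on the shift between the two levels alone, not on how accurate either level is; 2.3 kcal/mol of margin on a median of 2.9 kcal/mol is more than half: what carries to a further step is the direction of the shift more than its size.

For this step the rule yields -32.2 kcal/mol plus 2.9 kcal/mol, that is -29.3 kcal/mol; the calculation at ωB97M-V/def2-TZVP has -29.1 kcal/mol, a gap of 0.2 kcal/mol, inside the margin; without the median shift the two values lie 3.1 kcal/mol apart.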